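I read the drawing before anything else. The reactant is `C[C:5](=[C:4]=O)[CH:9]1O[CH:6]1O`. C5 carries a methyl group, a double bond to C4 and a single bond to C9. C4 carries a double bond to an oxygen as well, so C5, C4 and that oxygen make a ketene unit. C9 sits in a three-membered ring with an oxygen and C6. C6 bears a hydroxyl group, so it has two oxygens on it.

Now the product, `C[C:5]1=[CH:9]O[CH:6](O)[C:4]1=O`. I count a five-membered ring: C5, C9, the ring oxygen, C6, C4. What has to change? C6-C9 breaks. C6-C4 forms. C4-C5 drops to a single bond. C5-C9 rises to a double bond. The ring oxygen keeps both of its carbons. The four reacting atoms, C6, C9, C5 and C4, make a ring of four at the saddle point. I commit to that bookkeeping.

What would one say from the structures alone? The forecaster reasoned that opening the small ring and turning the ketene into a ketone next to an enol ether should give plenty of driving force. The forecaster thought that the two oxygens on C6 would steady the positive charge growing there as C6-C9 stretches. It reasoned that the electrons left on C9 would flow into the ketene, and that C4 would be the site to take up C6. The forecaster concluded that the breaking bond would be stretched a good deal while the forming bond would stay long, and that the breaking bond would be the one further along. With all these helpers the barrier was expected to be moderate.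

I turn to the saddle point. How long are the two bonds there? The calculation gives lengths of 1.83 Å for C6-C9 and 2.13 Å for C6-C4 at the transition state. On the breaking bond: the forecast of 1.95 Å for C6-C9 was 0.12 Å too long, which counts as a hit. On the forming bond: the forecast of 2.15 Å for C6-C4 was 0.02 Å too long, which counts as a hit.

Lengths of two different kinds of bond are hard to set side by side. I want bond orders. A word on what they mean: the charges are IAO charges and the bond orders are of Wiberg's kind, in the IAO basis, at B3LYP-D3(BJ)/def2-SVP on the data set's geometries. The calculation gives a bond order of 0.49 for C6-C9 at the transition state and a bond order of 0.31 for C6-C4. As shares of the whole change: C6-C9 has made 49% of its change in bond order, and C6-C4 has made 34% of its change in bond order. On the two changing bonds: the blind forecast that C6-C9 would be further along than C6-C4 at the transition state has the numbers leaning in its favour: they put C6-C9 ahead, though not by enough on every measure for a firm call. The two bonds in the backbone of the four-membered ring show a bond order of 1.44 for C4-C5 at the transition state and a bond order of 1.22 for C5-C9.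

Where does the charge sit? The calculation puts 0.15 e on C6 and 0.38 e on C4.

Which side does the saddle point look like? As an average, on average the two forming and breaking bonds stand at 42% of their change in bond order. On its position: this is a central transition state.

Only now the energies. The convention comes in here: unless something else is named, an energy here is an electronic energy at B3LYP-D3/TZVP in the gas phase, and a barrier is counted from the reactant as the data set optimised it on its own. The RGD1 data set reports no path followed from this saddle point at a DFT level; it assigned the saddle point to this reaction with a trained classifier; the energies, at B3LYP-D3/TZVP, are the set's own, and the bond orders and charges are ours, at B3LYP-D3(BJ)/def2-SVP on the set's geometries. The data set lists this step in the opposite direction: the side told here as the reactant is the one that it lists as the product, and the barrier told here is counted from the data set's own energies of the saddle point and of that side.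

How high is the climb? The calculation gives a barrier in electronic energy at B3LYP-D3/TZVP in the gas phase (above the reactant as the data set optimised it on its own) that comes to 50.9 kcal/mol. On the barrier: the blind forecast of 24.0 kcal/mol for the barrier in electronic energy at B3LYP-D3/TZVP in the gas phase (above the reactant as the data set optimised it on its own) was 26.9 kcal/mol too low.

How do the two sides compare? The calculation gives a -32.1 kcal/mol reaction energy in electronic energy at B3LYP-D3/TZVP in the gas phase (between the molecules of the two sides, each as the data set optimised it on its own). What about the way back? For the back reaction the calculation gives a reverse barrier of 83.0 kcal/mol in electronic energy at B3LYP-D3/TZVP in the gas phase (above the product as the data set optimised it on its own).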